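Which bonds have to be made and broken in `C/[N:7]=[CH:5]/[CH:3]=[CH:9]\[O:8][C:2](=O)N1CCCC1>>C[N:7](/[CH:5]=[CH:3]\[CH:9]=[O:8])[C:2](=O)N1CCCC1`? You need N7-C2 to form, and you need O8-C2 to break. The step drawn here, read from left to right, is a 1,5-shift of an acyl group from oxygen to nitrogen.

What do you have on the left? You have a carbamate. C2 carries a doubly bonded oxygen, O8 and the nitrogen of a pyrrolidine, a five-membered ring of one nitrogen and four methylene carbons. From O8 the chain runs on through C9, C3 and C5 to N7, and C5, C3 and C9 each carry one hydrogen. The chain has a double bond between C3 and C9 and another between C5 and N7, and this second one makes it an imine. N7 bears a methyl group.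

And on the right? You now have a urea, with C2 between N7 and the pyrrolidine nitrogen. N7 has three carbon neighbours: the methyl carbon, C2 and C5. What has become of the chain? N7-C5 drops to a single bond, C5-C3 rises to a double bond, C3-C9 drops to a single bond, and C9-O8 rises to a double bond. C9 is now an aldehyde carbon, with O8 as its oxygen.

The comparison is of electronic energies in the gas phase; the geometries come from B3LYP-D3(BJ)/def2-SVP and stay the same at both levels; reaction energies are differences between the reactant and the product, each at its lowest located minimum. This step's reaction energy reads -4.7 kcal/mol at B3LYP-D3(BJ)/def2-SVP and -1.9 kcal/mol at B3LYP-D3(BJ)/def2-TZVP, a shift of +2.8 kcal/mol. Over 156 counted steps of this class, the shift has a median of +1.5 kcal/mol, eight of ten from +0.6 kcal/mol to +2.4 kcal/mol; among those counted, this step lies over that span. Given a further step of the class, the class's rule gives its reaction energy at B3LYP-D3(BJ)/def2-TZVP as the one at B3LYP-D3(BJ)/def2-SVP plus 1.5 kcal/mol, give or take 0.9 kcal/mol, as far as that span reaches from the median; it is the shift's spread that the margin measures: how near either level comes to the true value is another matter. For this step the rule yields -4.7 kcal/mol plus 1.5 kcal/mol, that is -3.2 kcal/mol; the value computed at B3LYP-D3(BJ)/def2-TZVP is -1.9 kcal/mol, a gap of 1.3 kcal/mol, outside the margin.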